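`CO/[CH:5]=[CH:3]/[CH:8]=[CH:2]/C.N#C[C:1]#[CH:4]`

Six atoms form the ring in which the bonds change at the transition state: C2, C8, C3 and C5 of the diene chain, and C1 and C4 of the alkyne. For the methoxy member the reaction is written `CO/[CH:5]=[CH:3]/[CH:8]=[CH:2]/C.N#C[C:1]#[CH:4]>>CO[C@@H:5]1[CH:3]=[CH:8][C@H:2](C)[C:1](C#N)=[CH:4]1`. Two bonds form, C2-C1 and C5-C4, and no bond breaks. Within the chain, C8-C3 rises to a double bond, C2-C8 drops to a single bond and C3-C5 drops to a single bond. In the alkyne, the triple bond C1-C4 drops to a double bond. The product `CO[C@@H:5]1[CH:3]=[CH:8][C@H:2](C)[C:1](C#N)=[CH:4]1` has a ring of six carbons with two double bonds, C8-C3 and C1-C4, and C2 and C5 are the two ring carbons that carry a hydrogen and a group outside the ring.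

The alkyne `[CH:4]#[C:1]C#N` is the same in all four members: C1 carries the cyano group and C4 carries a hydrogen. The chain carries a methyl group on C2 in all four members as well. The two new bonds differ as drawn. C2-C1 joins the methyl-bearing end of the chain to the carbon with the cyano group, and C5-C4 joins the other end of the chain to the carbon with the hydrogen.

The group on C5 is what varies. The chain is `C/[CH:2]=[CH:8]/[CH:3]=[CH:5]/OC` in the methoxy member, `C/[CH:2]=[CH:8]/[CH:3]=[CH:5]/C#N` in the cyano member, `C/[CH:2]=[CH:8]/[CH:3]=[CH:5]/Cl` in the chloro member and `C/[CH:2]=[CH:8]/[CH:3]=[CH:5]/OC(C)=O` in the acetoxy member. Each of these groups is attached directly to a reacting atom, the carbon that takes up the new bond to C4. By the atom bound to C5, the members fall into three groups: oxygen in the methoxy and acetoxy members, chlorine in the chloro member, and carbon in the cyano member. The two oxygen groups differ one atom further out, where the oxygen of the methoxy member carries a methyl group and that of the acetoxy member carries a carbonyl carbon. The ring at the transition state has six atoms in every member, and all four share the labels of the reacting atoms.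

Two questions are open. How high is the barrier with each group on C5? And which other quantity changes from member to member along with it?

What follows is electronic energy at ωB97M-V/def2-TZVP on geometries from B3LYP-D3(BJ)/def2-SVP in the gas phase wherever nothing else is named, with each barrier counted from the separated molecules. The calculation arranges the members in rising order of the barrier in electronic energy above the separated molecules at ωB97M-V/def2-TZVP//B3LYP-D3(BJ)/def2-SVP in the gas phase: the acetoxy member, 17.9 kcal/mol, and the methoxy member, 18.5 kcal/mol, and the chloro member, 18.7 kcal/mol, about the same; the cyano member, 20.3 kcal/mol. Across the series this amounts to a range of 2.4 kcal/mol between the lowest and the highest value of the barrier in electronic energy above the separated molecules at ωB97M-V/def2-TZVP//B3LYP-D3(BJ)/def2-SVP in the gas phase in the series. A second evaluation of the same four barriers yields a range of 3.4 kcal/mol between the lowest and the highest value of the barrier in electronic energy above the separated molecules at B3LYP-D3(BJ)/def2-SVP in the gas phase in the series.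

The first quantity to set beside these barriers belongs to the whole reaction, from the separate reactants to the relaxed product. What energy does each member have for this change? Ordered by this quantity, the members stand in rising order of the reaction energy in electronic energy between the separate, relaxed molecules of the two sides at ωB97M-V/def2-TZVP//B3LYP-D3(BJ)/def2-SVP in the gas phase: the chloro member, -65.6 kcal/mol, and the acetoxy member, -65.3 kcal/mol, about the same; the methoxy member, -61.6 kcal/mol; the cyano member, -59.8 kcal/mol.

The next quantity belongs to the transition state itself. By bond order is meant the Wiberg bond order in the IAO basis, at B3LYP-D3(BJ)/def2-SVP. Where on the way from reactants to product does the saddle point lie? In the calculation, the transition state is early in all four members.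

How far has each of the two new bonds come in each member? C2-C1 stands at 22% of its change in bond order at the transition state of the methoxy member, while C5-C4 stands at 39% of its change in bond order. With the cyano group on C5, C2-C1 stands at 22% of its change in bond order at the transition state of the cyano member, and C5-C4 stands at 41% of its change in bond order. With chlorine on C5, C2-C1 stands at 18% of its change in bond order at the transition state of the chloro member, and C5-C4 stands at 41% of its change in bond order. The second oxygen group completes the set: C2-C1 stands at 18% of its change in bond order at the transition state of the acetoxy member, and C5-C4 stands at 41% of its change in bond order.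

One last quantity joins the two new bonds in a single number for each member. How evenly do C2-C1 and C5-C4 change at the saddle point? Set side by side, the members stand in rising order of the synchronicity at the transition state: the acetoxy member, 0.62, and the chloro member, 0.63, about the same; the cyano member, 0.69, and the methoxy member, 0.72, about the same.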